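The spiro skeleton stays intact on both sides of this step: a piperidine ring with a methyl group on nitrogen shares one carbon with a five-membered ring that holds an oxygen atom, and the ruthenium centre keeps its second hydride and its whole ligand frame. The step reads: `CN1CCC2(CC1)C[C:6](=[O:2])CO2.[RuH2:3]<-1<-2(<-[C-]#[O+])<-[P](C)(CC[NH:4]2CC[P]1(C)C)C>>CN1CCC2(CC1)C[C@@H:6]([O-:2])CO2.[RuH+:3]<-1<-2(<-[C-]#[O+])<-[P](C)(CC[NH:4]2CC[P]1(C)C)C`. The change drawn is a hydride transfer from ruthenium to a carbonyl carbon, which gives an ion pair. The ligands of Ru3 at the start include carbon monoxide and an amine pincer with two dimethylphosphino arms. OrbMol v2 (a neural network potential) produced both energies and geometries. Ru3 also carries the hydride H3, and the pincer nitrogen N4 bears H4 alongside its bond to the metal. As drawn, C6-H3 forms while Ru3-H3 breaks. In the product drawing C6 is a stereocentre holding the former H3 and the alkoxide oxygen O2, with a negative charge on O2 and a positive charge on ruthenium, and H4 remains on N4.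

The drawing leaves several matters open. How far has H3 travelled between Ru3 and C6 when the transfer is under way? Has H4 begun to reach O2 by then? Where does H3 finish, and what holds the charged partners together? What does the transfer cost in energy?

The partners begin as one unit. At the start the two molecules form a single complex. No bond lengths are given for the start and the end, as too few were checked. The transfer in progress answers the first questions. C6-H3 is 1.63 Å at the saddle, and Ru3-H3 is 1.76 Å at the saddle. The amine hydrogen comes next. O2···H4 is 1.98 Å at the transition state, and at the saddle point N4-H4 comes to 1.03 Å. Angles complete the arrangement. The angle Ru3-H3-C6 measures 142° in the transition structure, and at the saddle point the angle N4-H4-O2 comes to 146°. Two further contacts remain. At the saddle point O2-C6 stands at 1.24 Å, and at the saddle point Ru3-N4 stands at 2.18 Å. The final geometry settles the question about H3. The step ends at an ion pair, in which O2 is held by H4 on N4. At the end H3 still bridges to Ru3, though no bond is drawn.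

The energies come last. OrbMol v2 aims to copy ωB97M-V/def2-TZVPD; a small network trained at that level on like steps corrected the electronic energies. Zero-point energy is missing from the electronic energies, while a hydrogen moves in this step. Counting starts at the first minimum, in gas-phase electronic energy. The transfer passes through a saddle point 5.0 kcal/mol above the start. The start is one located arrangement of the partners, in one conformer, which need not be the lowest. The end lies 1.6 kcal/mol above the start. This is a single step of the cycle, from a complex taken as already formed.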